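`C/[C:5](C[C:8](O)=[O:3])=[CH:7]/N`

Which bonds among C5, C7, C8 and O3 have to be made, and which have to give up a double bond, in `C/[C:5](C[C:8](O)=[O:3])=[CH:7]/N>>C[C@@:5]12C[C@:8]1(O)[O:3][C@@H:7]2N`? A carbon-carbon bond forms, a carbon-oxygen bond forms, a carbon-carbon double bond becomes a single bond and a carbon-oxygen double bond becomes a single bond: this step and the other members of its class, steps that start from one molecule, taken from a public data set and computed anew, share this pattern of bonds. Of a structure only the changing bonds, and which of them have an atom in common, decide on membership; 9 non-hydrogen atoms is the largest member's size.

What does the starting molecule carry at these atoms? It is an open-chain carboxylic acid. C8 is the acid carbon: it is doubly bonded to O3 and bears a hydroxyl group and a methylene group. That methylene group links C8 to C5. C5 bears a methyl group and is doubly bonded to C7, and C7 bears an amino group and one hydrogen.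

Which atoms meet? C8-C5 forms between the acid carbon and the methyl-bearing alkene carbon, which are already linked through the methylene carbon. C7-O3 forms between the amino-bearing carbon and the carbonyl oxygen. C5-C7 drops to a single bond, and C8-O3 drops to a single bond. At the saddle point the reacting atoms form a ring of four atoms.

What is new in the product? It is bicyclic. C8-C5 closes a three-membered ring with the methylene carbon, and C7-O3 closes a four-membered ring that holds one oxygen; the two rings share the bond between C5 and C8. C8 now bears the hydroxyl group and the ring oxygen O3, C5 keeps its methyl group on a carbon with three ring bonds, and C7 bears O3, the amino group and its hydrogen.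

Barriers from the minimum at the reactant end of the path, in electronic energy, in the gas phase, on geometries optimised at B3LYP-D3(BJ)/def2-SVP.

At M06-2X/def2-TZVP this step's barrier is 70.6 kcal/mol, at ωB97M-V/def2-TZVP 69.8 kcal/mol: a move by -0.8 kcal/mol. Of its class 118 steps are computed alike: for them that move has a median of -1.8 kcal/mol, and eight of ten lie between -2.7 kcal/mol and -0.7 kcal/mol: this step lies inside that span. For a next step computed alike expect the barrier at ωB97M-V/def2-TZVP within 1.1 kcal/mol of its barrier at M06-2X/def2-TZVP plus the class's median: it held in eight of ten or more of these steps. Taken as it is, this step's barrier at M06-2X/def2-TZVP misses the one at ωB97M-V/def2-TZVP by 0.8 kcal/mol; with the median added the sum reads 68.8 kcal/mol and misses by 1.0 kcal/mol: within the allowance; here the barrier at M06-2X/def2-TZVP taken as it is lies nearer than the sum. This step belongs to the 118 steps counted.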